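The reaction is drawn as `CC(=O)[C:5]#[N+:3][S-:7].CS[CH:1]=[CH2:9]>>CS[C@@H:1]1[S:7][N:3]=[C:5](C(C)=O)[CH2:9]1`. On the left, C5 carries an acetyl group and is triple-bonded to N3. N3 bears a formal positive charge and is bonded to S7, which bears a formal negative charge. The atoms C5, N3 and S7 form a chain with N3 in the middle, and C5 and S7 stand at its two ends. In the other molecule, C1 carries a methylthio group through its sulfur atom and is double-bonded to C9, a methylene end. The molecule on the right is a five-membered ring. In that ring, S7 is bonded to N3 and C1, and C5 is bonded to N3 and C9. C1 keeps the methylthio group, C5 keeps the acetyl group, and the formal charges on N3 and S7 are gone. C1 is a stereocentre as drawn. The step drawn here, read from left to right, is a 1,3-dipolar cycloaddition of a nitrile sulfide to an alkene. Two new bonds form, C5-C9 and S7-C1. Each joins an end of one molecule to an end of the other: the methylene carbon C9 goes to C5, and C1, with its methylthio group, goes to S7. C9-C1 drops to a single bond, and C5-N3, drawn triple on the left, is drawn double on the right.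

Now the path. Unless something else is named, an energy here is an electronic energy at B3LYP-D3(BJ)/def2-SVP in the gas phase, and a barrier is counted from the complex of the two partners. The bond orders are of Wiberg's kind, in the IAO basis. The atoms to look at are the two pairs C5, C9 and S7, C1. 2% into the stretch of the path in which the bonds change, the electronic energy at B3LYP-D3(BJ)/def2-SVP in the gas phase stands at 4.5 kcal/mol above the complex of the two partners; C5-C9 is 2.59 Å long (bond order 0.08), S7-C1 is 3.47 Å long (0.04). Where does the transition state lie? The transition state lies at 19% of the stretch of the path in which the bonds change. How high does it stand? The calculation gives a 5.8 kcal/mol barrier in electronic energy above the complex of the two partners at B3LYP-D3(BJ)/def2-SVP in the gas phase, beside a 9.2 kcal/mol barrier in electronic energy above the complex of the two partners at ωB97M-V/def2-TZVP//B3LYP-D3(BJ)/def2-SVP in the gas phase. How far have the bond changes come there? Judged by how far the bond changes have come at the transition state, 18% on average (under 40% early, over 60% late), the transition state is early; the per cent of the stretch says where it lies on the way, which is another measure. Do C5-C9 and S7-C1 change together or one after the other? Along the path C5-C9 changes before S7-C1. C5-C9 is half changed at 31% of the stretch of the path in which the bonds change, and S7-C1 is half changed at 60% of that stretch. The path has a single stage. Next, the atoms to look at are S7 and C1, the pair that closes the ring. 98% into the stretch of the path in which the bonds change, the electronic energy at B3LYP-D3(BJ)/def2-SVP in the gas phase stands at 34.6 kcal/mol below the complex of the two partners; C5-C9 is 1.51 Å long (bond order 0.98), S7-C1 is 2.09 Å long (0.83). The point at 98% of that stretch is not the path's end: its energy stands 6.3 kcal/mol above the minimum at the product end of the path. The step as a whole comes with a reaction energy of -40.9 kcal/mol in electronic energy between the minima at the two ends of the path at B3LYP-D3(BJ)/def2-SVP in the gas phase. For steps of this kind the more reliable ωB97M-V/def2-TZVP puts the reaction energy about 10 kcal/mol lower than B3LYP-D3(BJ)/def2-SVP does, which would make it about -51 kcal/mol for this step.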